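Start with the bonds to be made and broken, and read them off the reaction as drawn: `C[C:7](=[CH2:8])[CH-:5][N+:2]#[C:6]c1ccc(Br)cc1>>C[C:7]1=[CH:5][N:2]=[C:6](c2ccc(Br)cc2)[CH2:8]1`. One bond forms, C6-C8, joining the carbon that bears the bromophenyl ring to the methylene end of the vinyl group. No bond is drawn as breaking. What else changes in the drawing? C7-C8 drops to a single bond and C5-C7 rises to a double bond. C6-N2 is drawn triple on the left and double on the right. As drawn, from left to right, this step is a 1,5-electrocyclisation of a C-vinyl nitrile ylide.

Now look at what sits on these atoms. C7 carries a methyl group, C5 carries one hydrogen, and C6 carries the bromophenyl ring. On the left, C5 has the formal minus charge and N2 the formal plus charge; on the right, both are neutral. The product is a five-membered ring containing one nitrogen.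

Before we go on, fix the terms: by bond order is meant the Wiberg bond order in the IAO basis, by charge the IAO charge, at B3LYP-D3(BJ)/def2-SVP. You now have some questions to put. How far has C6-C8 come at the saddle point? What has happened to the bonds around it? Does charge shift on the two carbons about to bond? And how high is the climb?

Take the new bond. The optimised structures have C6-C8 at 2.45 Å at the transition state and C6-C8 at 1.52 Å at the product end of the path. In bonding terms, the saddle point shows a bond order of 0.31 for C6-C8 at the transition state. C6-C8 has covered 25% of the way to its product bond order.

What about its neighbours? Here the calculation finds a bond order of 1.56 for C7-C8, a bond order of 1.30 for C5-C7 and a bond order of 1.85 for C6-N2. The link drawn single on both sides carries a bond order of 1.41 for C5-N2. Where does that put the saddle point on the path? The transition state is early, and along the path the bonds change in one stage.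

And the charges? The carbon bearing the ring has -0.06 e on C6 at the reactant end of the path and 0.02 e on C6 at the transition state. The methylene end has -0.33 e on C8 at the reactant end of the path and -0.34 e on C8 at the transition state.

So how high is the climb? First the convention: unless something else is named, an energy here is an electronic energy with zero-point energy at ωB97M-V/def2-TZVP on geometries from B3LYP-D3(BJ)/def2-SVP in the gas phase, and a barrier is counted from the reactant at its lowest located minimum. With that in place, the step has a barrier in electronic energy with zero-point energy above the reactant at its lowest located minimum at ωB97M-V/def2-TZVP//B3LYP-D3(BJ)/def2-SVP in the gas phase that comes to 10.3 kcal/mol. Does a surrounding medium move it? Going from the gas phase to the SMD (solvation model based on density) continuum model of acetonitrile at B3LYP-D3(BJ)/def2-SVP, in electronic energy, moves the barrier, counted from the reactant at its lowest located minimum, by 0.2 kcal/mol, which counts as about the same. Where does the step end? It finishes with a reaction energy in electronic energy with zero-point energy between the separate, relaxed molecules of the two sides at ωB97M-V/def2-TZVP//B3LYP-D3(BJ)/def2-SVP in the gas phase that comes to -48.4 kcal/mol.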